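`C1(=C\c2ccc(c(OC)c2)O)/C(=O)N([CH:8]CC(O)=O)C(=S)S1.[CH2:6]=[CH:2]C#N`

A: On C8 sit the ring nitrogen and a methylene that carries the acid group, and on C2 sits the cyano group, as drawn here: `C1(=C\c2ccc(c(OC)c2)O)/C(=O)N([CH:8]CC(O)=O)C(=S)S1.[CH2:6]=[CH:2]C#N>>C([CH:2][CH2:6][C@H:8](CC(O)=O)N1C(S/C(=C\c2ccc(c(c2)OC)O)C1=O)=S)#N`. C6 is the bare methylene end of the alkene.

B: Which bonds change?

A: C8-C6 forms, and C6-C2 drops to a single bond. The change drawn is an addition of a carbon radical to an alkene bearing an acceptor group.

B: What should the barrier look like from the structures alone?

A: The forecaster reasoned that the ring carbonyl and thiocarbonyl groups draw on the nitrogen lone pair, so C8 should be only moderately nucleophilic. Charge transfer from the radical to the acrylonitrile should still help. The forecaster thought that the ring flank and the side chain would oppose the approach to C8. Pyramidalising C8 should also cost some delocalisation. Attraction between the bound partners should be partly lost at the transition state, and that would raise the barrier.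

B: And the shape of the transition state?

A: The forecaster expected a clearly exothermic step with an early transition state, and it thought that the stabilised radical would shift this slightly later than in a methyl addition.

B: What do the optimised structures show?

A: The transition state has C8-C6 measuring 2.25 Å at the transition state, and the product has C8-C6 at 1.54 Å in the path's last minimum. The blind forecast of 2.26 Å for C8-C6 at the transition state is 0.01 Å longer than the calculated value.

B: And the alkene bond?

A: Its three pictures show a C6-C2 length of 1.33 Å at the start of the path, C6-C2 at 1.36 Å at the saddle point and C6-C2 at 1.49 Å at the product end.

B: How high is the barrier?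

A: The zero is the two partners' complex, in gas-phase electronic energy. A neural network potential named OrbMol v2 produced both energies and geometries. The step has a barrier that comes to 7.0 kcal/mol. The blind forecast of 9.0 kcal/mol for the barrier lies 2.0 kcal/mol over the calculated value. The barrier counts from one conformer and arrangement of the partners, and a lower one may exist.

B: And the energy of the product side?

A: The calculation gives a reaction energy that comes to -23.5 kcal/mol from one end of the path to the other. The potential was trained to match ωB97M-V in def2-TZVPD.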